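`C[N-:1][N+:3]#[C:7]C(F)(F)F.NC(=O)[CH:4]=[CH2:2]`

Two bonds have to be made in this cycloaddition, C7-C2 and N1-C4, and none has to be broken outright. The reaction is `C[N-:1][N+:3]#[C:7]C(F)(F)F.NC(=O)[CH:4]=[CH2:2]>>C[N:1]1[N:3]=[C:7](C(F)(F)F)[CH2:2][C@@H:4]1C(N)=O`. The first partner, `C[N-:1][N+:3]#[C:7]C(F)(F)F`, carries a formal negative charge on N1, which also bears a methyl group, and a formal positive charge on N3; C7, at the other end of this three-atom unit, holds the trifluoromethyl group. The second partner, `NC(=O)[CH:4]=[CH2:2]`, is an alkene whose methylene end is C2 and whose substituted carbon, C4, carries the primary amide group. In the product, `C[N:1]1[N:3]=[C:7](C(F)(F)F)[CH2:2][C@@H:4]1C(N)=O`, a five-membered ring holds N1, N3, C7, C2 and C4. As drawn, C7-N3 drops to a double bond and C2-C4 drops to a single bond. C4 becomes a stereocentre, next to the ring nitrogen N1.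

The drawn structures fix the connectivity and leave the course of the reaction open. Where on the path does the transition state lie? How high is the barrier? How far has each of the two new bonds come at a given point, and where does each reach the midpoint of its change? These questions are taken up by following the computed path from the reactant end to the product end. At the transition state the reacting atoms form a ring of five atoms, with the amide carbonyl group in the s-trans arrangement relative to the C2-C4 double bond.

Two conventions are needed for what comes next. For the bonding, bond orders are Wiberg bond orders in the IAO basis. For the energies, what follows is electronic energy at B3LYP-D3(BJ)/def2-SVP in the gas phase wherever nothing else is named, with each barrier counted from the complex of the two partners.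

The place to look on the reactant side is the pair of gaps that are to close, from C7 to C2 and from N1 to C4. 25% into the stretch of the path in which the bonds change, the electronic energy at B3LYP-D3(BJ)/def2-SVP in the gas phase stands at 7.2 kcal/mol above the complex of the two partners; C7-C2 is 2.41 Å long (bond order 0.18), N1-C4 is 2.58 Å long (0.12).

The next matter is the position of the saddle point itself. In the calculation, the transition state comes at 29% of the stretch of the path in which the bonds change, and judged by how far the bond changes have come, the transition state is early. The path's own top corresponds to a barrier in electronic energy above the complex of the two partners at B3LYP-D3(BJ)/def2-SVP in the gas phase that comes to 7.3 kcal/mol. A single-point treatment on the same geometries yields a barrier in electronic energy above the complex of the two partners at ωB97M-V/def2-TZVP//B3LYP-D3(BJ)/def2-SVP in the gas phase that comes to 8.5 kcal/mol. No intermediate is located along the way: the path runs in one stage.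

What remains is the course of the two new bonds beyond the saddle point. For the carbon-carbon contact, C7-C2 reaches half of its change at 46% of the stretch of the path in which the bonds change. For the nitrogen-carbon contact, N1-C4 reaches half of its change at 61% of that stretch. These two positions are all that the calculation offers on the relation between the two bond formations, and nothing further is drawn from them in this discussion.

The last place to inspect lies on the product side of both positions, where the same two distances and their bond orders can be set against the energy. 74% into the stretch of the path in which the bonds change, the electronic energy at B3LYP-D3(BJ)/def2-SVP in the gas phase stands at 20.6 kcal/mol below the complex of the two partners; C7-C2 is 1.62 Å long (bond order 0.91), N1-C4 is 2.06 Å long (0.63).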